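The bonds to be made and broken are read from the labels of `C[BH-:7](C)/[O+:9]=[CH:8]/CC1CCCC1>>C[B:7](C)[O:9][CH2:8]CC1CCCC1`: H7-C8 is made and B7-H7 is broken. As drawn, from left to right, this step is a hydride shift from boron to carbon in the Lewis adduct of a borane and a carbonyl compound. The reactant is one molecule, the adduct of dimethylborane and cyclopentylacetaldehyde, and it is drawn with two formal charges that cancel: a negative one on B7 and a positive one on O9. B7 is a four-coordinate boron that bears two methyl groups, H7 and O9. O9 is two-coordinate, with a single bond to B7 and a double bond to C8. C8 is the carbonyl carbon of the aldehyde part; it bears O9, one hydrogen of its own and a methylene group. That methylene group joins C8 to a saturated five-membered carbocycle, and the ring carries no other substituent; each of its remaining four carbons bears two hydrogens. Three changes can be read off the two drawn structures. B7-H7 breaks, H7-C8 forms as a new bond, and C8-O9 drops to a single bond, all in the same step. The two methyl groups on boron, the methylene group and the ring appear on both sides as drawn. The product is a neutral borinic ester, with no formal charge on any atom: B7 is three-coordinate and bears the two methyl groups and O9, O9 links B7 to C8, and C8 is a methylene carbon whose two hydrogens include H7. Both barriers count from the reactant at its lowest located minimum, at B3LYP-D3(BJ)/def2-SVP in the gas phase, with geometries and harmonic frequencies of that level; in this class one molecule passes through the saddle point. Added here is the change in zero-point energy, the energy that a molecule's vibrations keep even at absolute zero. This reaction's barrier: 12.4 kcal/mol in electronic energy, 11.6 kcal/mol with zero-point energy; the correction is -0.8 kcal/mol. In the 177 reactions counted for this class the median correction is -0.9 kcal/mol, four in five from -1.2 kcal/mol to -0.7 kcal/mol. Taking 0.9 kcal/mol off the electronic barrier of each of these reactions gave the one with zero-point energy to within 0.3 kcal/mol in at least four cases in five: the margin to keep. Here: 11.5 kcal/mol with the median correction, 11.6 kcal/mol by the calculation: 0.1 kcal/mol apart, inside the margin.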